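A: Start with `Cc1ccc([C@H:6]([O:5][CH:8]=[CH2:3])[C:9]#[C:4]C)cc1>>Cc1ccc([CH:6]=[C:9]=[C:4](C)[CH2:3][CH:8]=[O:5])cc1`. C6 carries a hydrogen, a tolyl ring, O5 and the alkyne carbon C9. C4, at the other end of the triple bond, carries a methyl group. O5 also holds the vinyl group, with C8 next to it and C3 as the methylene end.

B: Which bonds have to change?

A: C3-C4 forms and O5-C6 breaks. Read from the drawing, C8-O5 rises to a double bond, C3-C8 drops to a single bond, C6-C9 rises to a double bond, and C9-C4 drops from a triple to a double bond. The reacting atoms make a ring of six atoms at the transition state: C3, C4, C9, C6, O5 and C8.

B: What kind of step is that?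

A: The step drawn here, read from left to right, is a propargyl Claisen-type [3,3]-sigmatropic rearrangement to an allene. In the computed transition state, the group on the carbon losing its bond to oxygen is pseudo-axial: seen along the breaking bond, it lies nearer than that carbon's hydrogen to the carbon beyond the oxygen; the pseudo-equatorial arrangement was not computed, so this barrier is that of the pseudo-axial arrangement alone and is not shown to be the reaction's lowest.

B: Then what is open? How high is the barrier, how far does that number move when only the level of theory changes, and where does the step end in energy?

A: Take the barrier. One saddle point can be quoted as several numbers, all correct, so the convention comes first. Here, energies are given in electronic energy at ωB97M-V/def2-TZVP//B3LYP-D3(BJ)/def2-SVP in the gas phase, unless something else is named, and a barrier is counted from the minimum at the reactant end of the path. For this step the calculation finds a 30.3 kcal/mol barrier in electronic energy above the minimum at the reactant end of the path at ωB97M-V/def2-TZVP//B3LYP-D3(BJ)/def2-SVP in the gas phase.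

B: Same geometries, other levels: what comes out?

A: With the saddle point and the minima on both sides kept as optimised at B3LYP-D3(BJ)/def2-SVP, the barrier in electronic energy above the minimum at the reactant end of the path in the gas phase comes to 22.8 kcal/mol at B3LYP-D3(BJ)/def2-SVP, 31.3 kcal/mol at M06-2X/def2-TZVP, 26.5 kcal/mol at PBE0-D3(BJ)/def2-SVP, 24.8 kcal/mol at PBE0-D3(BJ)/def2-TZVP and 30.3 kcal/mol at ωB97M-V/def2-TZVP.

B: Now take each of those against the level that made the geometries.

A: Set against B3LYP-D3(BJ)/def2-SVP, M06-2X/def2-TZVP//B3LYP-D3(BJ)/def2-SVP raises the barrier, counted from the minimum at the reactant end of the path, by 8.5 kcal/mol, both in electronic energy in the gas phase.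

B: And the remaining two?

A: On the same footing, set against B3LYP-D3(BJ)/def2-SVP, PBE0-D3(BJ)/def2-SVP//B3LYP-D3(BJ)/def2-SVP raises the barrier, counted from the minimum at the reactant end of the path, by 3.7 kcal/mol, both in electronic energy in the gas phase. Alongside it, set against B3LYP-D3(BJ)/def2-SVP, PBE0-D3(BJ)/def2-TZVP//B3LYP-D3(BJ)/def2-SVP raises the barrier, counted from the minimum at the reactant end of the path, by 2.0 kcal/mol, both in electronic energy in the gas phase.

B: Where does the step lead?

A: The path has a -24.9 kcal/mol reaction energy in electronic energy between the minima at the two ends of the path at B3LYP-D3(BJ)/def2-SVP in the gas phase. The step ends with a -22.4 kcal/mol reaction energy in electronic energy between the minima at the two ends of the path at ωB97M-V/def2-TZVP//B3LYP-D3(BJ)/def2-SVP in the gas phase.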